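`[CH:3]#[N+:6][CH2-:8].CC(C)[C:5]#[CH:1]>>CC(C)[C:5]1=[CH:1][CH:3]=[N:6][CH2:8]1`

`[CH:3]#[N+:6][CH2-:8].COC[C:5]#[CH:1]>>COC[C:5]1=[CH:1][CH:3]=[N:6][CH2:8]1`

Taken from left to right as drawn, each of the two reactions is a 1,3-dipolar cycloaddition of a nitrile ylide to an alkyne.

The two structures differ in one group on C5: an isopropyl group in the isopropyl member, a methoxymethyl group in the methoxymethyl member. The left-hand side of each reaction holds two molecules: the nitrile ylide, with a positive formal charge on N6 and a negative one on C8, and a terminal alkyne, with C5 and C1 joined by a triple bond. The right-hand side holds one uncharged molecule, a five-membered ring of C5, C1, C3, N6 and C8. In both members the ring has two bonds that the left-hand side lacks, C3-C1 and C8-C5, and no bond is gone. C1-C5 is a double bond in the ring, and the carbon-nitrogen triple bond at C3 is a double bond there too. On both sides the changed group stands directly on C5, an atom whose bonds change.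

A difference of 1.0 kcal/mol or less is too close to call; above that, the lower reaction energy is the more negative or less positive one; a reaction energy is, for both members, the difference between the separate, relaxed molecules of the two sides, left-hand side subtracted from right-hand side; the level B3LYP-D3(BJ)/def2-SVP and electronic energy are common to the four reaction energies; in the solvent model no structure is relaxed again: reactants and products stand as optimised in the gas phase. Taken in the gas phase, the reaction energy is -92.3 kcal/mol in the isopropyl member's case and -94.3 kcal/mol in the methoxymethyl member's: the methoxymethyl member is lower in reaction energy by 2.0 kcal/mol. In a conductor-like polarizable continuum model of toluene the isopropyl member shows a reaction energy of -91.7 kcal/mol, the methoxymethyl member one of -93.6 kcal/mol; the two differ by 1.9 kcal/mol, with the methoxymethyl member the lower. The difference, the methoxymethyl member's reaction energy less the isopropyl member's, is itself a reaction energy: that of a formal exchange, the methoxymethyl member's reaction run forwards and the isopropyl member's run backwards. On going from the gas phase to the conductor-like model of toluene the reaction energy of the isopropyl member shifts by +0.6 kcal/mol, the one of the methoxymethyl member by +0.7 kcal/mol; that takes the difference from -2.0 kcal/mol to -1.9 kcal/mol: a change of 0.1 kcal/mol. The count for this class covers 330 pairs built from 305 reactions: 0.2 kcal/mol is the median size of a difference's change, 0.6 kcal/mol that of a reaction energy's shift; in eight pairs out of ten the change is 0.3 kcal/mol or less; ranking is possible in the gas phase for 193 pairs: in the conductor-like model of toluene the ranking comes out the same in 183, opposite in none, too close to call in 10; this pair is one of the pairs counted for the class. For one more pair from the class, carry the difference in the gas phase over unchanged; eight times out of ten the difference in the conductor-like model of toluene lies within 0.3 kcal/mol of that; the ranking is kept in 183 of 193 ranked pairs; single reaction energies are shifted at least twice as much, 0.6 kcal/mol against 0.2 kcal/mol in the median; the 0.3 kcal/mol reflects how the differences scatter, not how accurate the continuum model is. The rule, applied to this pair, misses by 0.1 kcal/mol, within the 0.3 kcal/mol allowed; in the gas phase as in the conductor-like model of toluene, the lower reaction energy belongs to the methoxymethyl member.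

How often such an estimate holds was counted on some computed cases of the class; for further cases it may hold less often.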